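`COC(OC)c1cc[n:7][c:9]([N:3]=[N+:5]=[N-:6])c1`

N7-N6 is the one bond that has to form in `COC(OC)c1cc[n:7][c:9]([N:3]=[N+:5]=[N-:6])c1>>COC(OC)c1cc[n:7]2[c:9](c1)[n:3][n:5][n:6]2`, and no bond has to break. The step drawn here, read from left to right, is an azide-tetrazole ring closure.

Read the left side atom by atom. N7 is the nitrogen of the six-membered ring, and C9 stands right beside it in that ring. C9 carries the azide chain through N3, and the chain runs on from N3 to N5 and from N5 to its end atom, N6. The chain is drawn with double links from N3 to N5 and from N5 to N6, and C9 is joined to N3 by a single link. As drawn, N5 bears a positive formal charge and N6 a negative one. Along the existing bonds, the way from N6 back to N7 runs through N5, N3 and C9.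

On the right side, N6 is tied directly to N7, and the formal charges are gone. No atom is gained or lost, and no hydrogen moves. The drawn product has a five-membered ring fused to the six-membered ring, and the carbon with its two methoxy groups still hangs on the six-membered ring.

Two further links belong to the story. By bond order is meant the Wiberg bond order in the IAO basis. The calculation also counts C9-N3 and N5-N6 among the bonds that change, in bond order only: each joins the same two atoms on both sides.

What is open can be put plainly. How high is the pass between the two ends? Where along the stretch in which the bonds change does the transition state lie? Does the path stop at an intermediate on the way? And how do the two ends compare in energy?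

For all the energies here, barriers are counted from the minimum at the reactant end of the path; unless something else is named they are given in electronic energy, in the gas phase, at B3LYP-D3(BJ)/def2-SVP. The thing to watch is the gap between the chain end, N6, and the ring nitrogen, N7. At 26% of the stretch of the path in which the bonds change the electronic energy at B3LYP-D3(BJ)/def2-SVP in the gas phase is 18.8 kcal/mol above the minimum at the reactant end of the path, with N7-N6 at 2.21 Å (bond order 0.23).

Next comes the top of the pass. The transition state lies at 47% of the stretch of the path in which the bonds change, and judged by how far the bond changes have come, the transition state is early. The calculation finds a barrier in electronic energy above the minimum at the reactant end of the path at B3LYP-D3(BJ)/def2-SVP in the gas phase that comes to 20.4 kcal/mol, set beside a barrier in electronic energy above the minimum at the reactant end of the path at ωB97M-V/def2-TZVP//B3LYP-D3(BJ)/def2-SVP in the gas phase that comes to 19.9 kcal/mol.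

Is there a stop anywhere along the way? The path has a single stage.

For the new bond itself, N7-N6 is half changed at 60% of the stretch of the path in which the bonds change. Past the top of the pass, look again at the gap between the two nitrogens. At 76% of the stretch of the path in which the bonds change the electronic energy at B3LYP-D3(BJ)/def2-SVP in the gas phase is 15.1 kcal/mol above the minimum at the reactant end of the path, with N7-N6 at 1.67 Å (bond order 0.83).

The point at 76% of that stretch is not the path's end: its energy stands 14.4 kcal/mol above the minimum at the product end of the path. The step has a reaction energy of 0.7 kcal/mol in electronic energy between the minima at the two ends of the path at B3LYP-D3(BJ)/def2-SVP in the gas phase. This step's reaction energy is better taken from ωB97M-V/def2-TZVP, which on the same geometries gives -5.1 kcal/mol. In electronic energy the step is therefore downhill, not uphill.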